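Notes to self on the four-ring closure of `C/C=C\C` with `C=C(O)O`, whole reaction `O[C:5](O)=[CH2:3].C/[CH:9]=[CH:6]\C>>C[C@H:9]1[C:5](O)(O)[CH2:3][C@H:6]1C`. The forecaster thought at once that joining two alkenes face to face into a cyclobutane should be electronically disfavoured. It reasoned that neither alkene would pull electrons from the other, since the methyl groups on one and the hydroxy groups on the other should make both of them electron-rich. The forecaster concluded that the barrier would be high for a ring closure of this kind. The forecaster pictured a lopsided closure as the way out. It reasoned that the two hydroxy groups on C5 could stabilise positive or radical character there, so C3 was expected to attack C6 while C5 waited. The forecaster inferred that C6-C3 should already be close to bonding distance at the saddle point, and that C9-C5 should still be long with hardly any bonding. The forecaster argued that the missing solvent would leave a polarised saddle point without help, so the barrier should stay high. With one bond expected to be made and the other one open, the forecaster judged the geometry to be midway between the two ends, and it guessed a central transition state.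

What the drawing itself says: C6-C3 forms and C9-C5 forms, while C6-C9 drops to a single bond and C5-C3 drops to a single bond. The product is a four-membered ring with both hydroxy groups on C5 and a methyl group on each of C6 and C9. For naming, partner A is `C/[CH:9]=[CH:6]\C`, which bears C6 and C9, and partner B is `[CH2:3]=[C:5](O)O`, which bears C3 and C5.

Geometry comes before energy in these notes. The optimised saddle point has C6-C3 at 2.09 Å at the transition state. On that contact, the forecast of 1.98 Å for C6-C3 came out 0.11 Å too short, which counts as a hit. The other closing contact is C9-C5 at 2.26 Å. The forecast of 2.75 Å for C9-C5 came out 0.49 Å too long. For reference, the finished ring shows C6-C3 at 1.55 Å at the product end of the path and C9-C5 at 1.57 Å. The vibrational analysis finds a single imaginary frequency of 1316i cm-1, and the path has a single stage.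

Now the height. Convention to remember: barriers are counted from the separated molecules; unless something else is named they are given in electronic energy, in the gas phase, at M06-2X/def2-TZVP//B3LYP-D3(BJ)/def2-SVP. Splitting the cost at the geometry level, the 16.3 kcal/mol of electronic energy to distort partner A, the 18.6 kcal/mol of electronic energy to distort partner B and the electronic interaction energy of 26.2 kcal/mol between them add up to the barrier of 61.1 kcal/mol in electronic energy above the separated molecules at B3LYP-D3(BJ)/def2-SVP in the gas phase. The single-point calculation yields a barrier in electronic energy above the separated molecules at M06-2X/def2-TZVP//B3LYP-D3(BJ)/def2-SVP in the gas phase that comes to 67.0 kcal/mol. Verdict on the energy: the blind forecast of 38.0 kcal/mol for the barrier in electronic energy above the separated molecules at M06-2X/def2-TZVP//B3LYP-D3(BJ)/def2-SVP in the gas phase came out 29.0 kcal/mol too low.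

What remains is where the saddle point sits along the way. A definition is needed for this: by bond order is meant the Wiberg bond order in the IAO basis, by charge the IAO charge, at B3LYP-D3(BJ)/def2-SVP. In the calculation, C6-C3 stands at 42% of its change in bond order at the transition state, and C9-C5 stands at 25% of its change in bond order. Averaged over both, the two forming bonds have made 33% of their change in bond order on average. As for position, the blind forecast that the transition state would be central does not hold: the saddle point is early.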